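In the reaction as drawn, `c12c(ccc(-c3cn(nc3)C)c1)OC(=C([C@H]2CC(OCC#C)=O)C(OC[C:4]#[CH:8])=O)N.[N:2](=[N+:5]=[N-:3])C1CCCCC1>>[n:2]1(C2CCCCC2)[n:5][n:3][c:4](COC(=O)C2[C@H](c3c(OC=2N)ccc(-c2cn(nc2)C)c3)CC(=O)OCC#C)[cH:8]1`, the alkyne carbon C4 carries a methylene group, and C8 carries one hydrogen. That methylene group is bonded to the single-bonded oxygen of an ester, whose carbonyl carbon is bonded to a ring alkene carbon; the neighbouring alkene carbon bears an amino group and the ring oxygen. The substrate holds a second terminal triple bond in its other ester group, and that one appears unchanged in the product. On the azide, N2 bears the cyclohexyl ring, N5 is the central nitrogen with a formal positive charge, and N3 is the terminal nitrogen with a formal negative charge. Two bonds form, C8-N2 and C4-N3. In the product, C4 keeps its methylene group, C8 keeps its hydrogen and N2 keeps the cyclohexyl ring. The triple bond and the azide unit have given way to a five-membered ring. As drawn, the step is a cycloaddition of an azide to a terminal alkyne that gives the 1,4-triazole. The neural network potential OrbMol v2 gave both energies and geometries. The potential was fitted to ωB97M-V with def2-TZVPD. Geometries and energies both include a correction from a small network trained on similar steps at the potential's target DFT level.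

For the bonding that comes next, GFN2-xTB provided the Wiberg bond orders and the charges. Which of the two new bonds has the shorter distance at the transition state, and how much bond order does each carry there? How much bond order remains in C4-C8, N2-N5 and N5-N3? C8-N2 at the transition state, 2.17 Å, is longer than C4-N3, 2.13 Å. The new bonds show a C8-N2 bond order of 0.25 at the transition state and a C4-N3 bond order of 0.27. The saddle point also has a C4-C8 bond order of 2.58, an N2-N5 bond order of 1.49 and an N5-N3 bond order of 2.06. In the product, the new ring holds C8-N2 measuring 1.35 Å at the product end of the path and C4-N3 measuring 1.36 Å at the path's product end.

What is the barrier, and where does the step finish in energy? For the energies, gas-phase electronic energy is meant, counted from the complex of both partners. The calculation places a 21.3 kcal/mol barrier in front of this step. Formation of the triazole comes with an energy change of -76.4 kcal/mol from one end of the path to the other. The barrier starts from one arrangement and conformer of the partners, and a lower one may exist.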